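`C[C:7]1=[CH:1][CH2:5][S:2](=O)(=O)[CH2:3][CH:6]=[C:4]1C=O>>C/[C:7]([CH:1]=[CH2:5])=[C:4](\C=O)[CH:6]=[CH2:3].O=[S:2]=O`

`C[C:7]1=[CH:1][CH2:5][S:2](=O)(=O)[CH2:3][CH:6]=[C:4]1C(F)F>>C/[C:7]([CH:1]=[CH2:5])=[C:4](\C(F)F)[CH:6]=[CH2:3].O=[S:2]=O`

Read from left to right, both reactions drawn here are of one class: each is a cheletropic loss of sulfur dioxide from a 2,7-dihydrothiepine 1,1-dioxide to a hexa-1,3,5-triene whose middle double bond is cis along the chain.

The single change between the two structures is the group on C4: the formyl member carries a formyl group there, and the difluoromethyl member carries a difluoromethyl group. Each reactant is a seven-membered ring of six carbons and one sulfur. S2 bears two oxygens and sits between the methylene carbons C5 and C3. Going round the ring from C5, we meet C1, then C7 with its methyl group, then C4, C6 and C3, with double bonds at C1-C7 and C4-C6.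

In both reactions, C5-S2 and C3-S2 break, and the double bonds of the carbon chain shift. C5-C1, C7-C4 and C6-C3 each rise to a double bond, while C1-C7 and C4-C6 each drop to a single bond.

The changed group stands on C4, an atom that neither gains nor loses a neighbour. C4 is bonded to neither carbon that parts from sulfur: C6 stands between it and C3, and C7 and C1 stand between it and C5.

The products are sulfur dioxide and an open-chain triene with vinyl ends at C5 and C3. Its middle double bond, C7-C4, carries the methyl group on C7 and the changed group on C4.

Either member's barrier starts from the reactant at its lowest located minimum; which barrier is the lower is said only for gaps over 1.0 kcal/mol; no structure is optimised anew for either level: the geometries are those of B3LYP-D3(BJ)/def2-SVP; every barrier below is an electronic energy in the gas phase.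

At B3LYP-D3(BJ)/def2-SVP, the formyl member has a barrier of 22.3 kcal/mol and the difluoromethyl member one of 23.5 kcal/mol: the formyl member has the lower one, by 1.2 kcal/mol.

The barriers at ωB97M-V/def2-TZVP are 39.5 kcal/mol for the formyl member and 40.3 kcal/mol for the difluoromethyl member: 0.8 kcal/mol apart, and so too close to call.

Set against B3LYP-D3(BJ)/def2-SVP, ωB97M-V/def2-TZVP moves the formyl member's barrier by +17.2 kcal/mol and the difluoromethyl member's by +16.8 kcal/mol; with its sign, as the difluoromethyl member's barrier less the formyl member's, the gap reads +1.2 kcal/mol and then +0.8 kcal/mol: a move of 0.4 kcal/mol.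

Across 128 counted pairs of 92 reactions in this class, the same change of level moves a barrier by 17.0 kcal/mol in the median and a pair's gap by 0.4 kcal/mol, sizes without sign; eight of ten gaps move by 0.6 kcal/mol or less; 67 of the pairs have a gap that is called at B3LYP-D3(BJ)/def2-SVP: at ωB97M-V/def2-TZVP the order is kept in 59 of these, turned round in none and too close to call in 8; the count holds this pair too.

When a further pair of the class is taken up, carry the gap over from B3LYP-D3(BJ)/def2-SVP to ωB97M-V/def2-TZVP unchanged and allow 0.6 kcal/mol, which covers eight cases of ten; a barrier by itself moves by 17.0 kcal/mol in the median, at least twice as far as a gap (0.4 kcal/mol); what is counted is how the change of level carries through a pair, not the error of either level.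

Here the gap moves by 0.4 kcal/mol and so lies within the 0.6 kcal/mol that eight of ten keep; the order of the two is called at B3LYP-D3(BJ)/def2-SVP and too close to call at ωB97M-V/def2-TZVP.

How often such an estimate holds was counted on some computed cases of the class; for further cases it may hold less often.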